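`CO[c:8]1o[cH:6][cH:4][cH:1]1.C1CC1[CH:9]=[O:5]>>CO[C@:8]12O[C@H:6]([CH:4]=[CH:1]1)[O:5][C@H:9]2C1CC1`

`Cl[c:8]1o[cH:6][cH:4][cH:1]1.C1CC1[CH:9]=[O:5]>>Cl[C@:8]12O[C@H:6]([CH:4]=[CH:1]1)[O:5][C@H:9]2C1CC1`

The two reactions drawn here belong to one class: read from left to right, each is a hetero-Diels-Alder reaction of a diene with a heterodienophile.

Same in both: one partner is an aldehyde, with a cyclopropyl group on the carbonyl carbon C9 and O5 as its oxygen. The other partner is a furan, a five-membered ring of one oxygen and the four carbons C8, C1, C4 and C6, where C8 and C6 are the two carbons bonded to the ring oxygen. The diene runs C8, C1, C4, C6, drawn with double bonds at C8-C1 and C4-C6. Two bonds form: C8-C9 and C6-O5. No bond breaks as drawn. C9-O5 drops to a single bond, C8-C1 and C4-C6 each drop to a single bond, and C1-C4 rises to a double bond.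

The one change is the group on C8: a methoxy group, attached through its oxygen, in the methoxy member, and a chlorine atom in the chloro member. That group stands directly on a reacting atom, one that gains a bond. C6, the other end of the diene, carries hydrogen.

The products are bridged bicycles with C8 and C6 as bridgeheads, linked three ways: through the furan oxygen, through C1 and C4, and through C9 and O5. C9 keeps its cyclopropyl group, and C8 keeps its methoxy group or chlorine atom.

Two barriers that lie 1.0 kcal/mol or less apart count as too close to call; both media use one set of geometries, optimised in the gas phase; both members' barriers are counted from the separated molecules; all barriers here are electronic energies from one level, B3LYP-D3(BJ)/def2-SVP. Each member's transition state is the exo one; the endo paths are not compared here.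

In the gas phase the calculation gives 29.0 kcal/mol for the methoxy member and 26.7 kcal/mol for the chloro member; the chloro member's is the lower by 2.3 kcal/mol.

For the methoxy member the barrier in a conductor-like polarizable continuum model of acetonitrile is 30.3 kcal/mol, for the chloro member it is 26.9 kcal/mol; the gap is 3.4 kcal/mol, and the lower barrier is the chloro member's.

The methoxy member's barrier moves by +1.3 kcal/mol from the gas phase to the conductor-like model of acetonitrile, the chloro member's by +0.2 kcal/mol; with its sign, as the chloro member's barrier less the methoxy member's, the gap reads -2.3 kcal/mol and then -3.4 kcal/mol: a move of 1.1 kcal/mol.

With 501 pairs of 513 reactions of this class counted, barriers move by 0.9 kcal/mol in the median, gaps by 0.6 kcal/mol, each taken without its sign; in eight of ten pairs the gap moves by 1.3 kcal/mol at most; where the gap is called in the gas phase, in 350 pairs, the order holds in the conductor-like model of acetonitrile in 322, turns in none and is too close to call in 28; this pair is among those counted.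

For a further pair of this class, what the gap is in the gas phase serves as the estimate in the conductor-like model of acetonitrile, and eight of ten stay within 1.3 kcal/mol of that; the barriers themselves move somewhat further: 0.9 kcal/mol in the median against 0.6 kcal/mol, less than twice as far; none of these numbers says how accurate the continuum model is.

Here the gap moves by 1.1 kcal/mol, which is within the allowance of 1.3 kcal/mol; the pair's order holds: the chloro member has the lower barrier in the gas phase and in the conductor-like model of acetonitrile.

How often such an estimate holds was counted on some computed cases of the class; for further cases it may hold less often.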